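Here is our problem: `C[N:5]([NH2:8])[CH2:7][CH:6]=O>>C[N:5]=[CH2:7].O=[CH:6][NH2:8]`. How high is the barrier above the reactant, and how long are N8-C6, C7-C6 and N5-N8 at the transition state? We want the answer in the following convention. The energies are electronic energies at B3LYP-D3/TZVP in the gas phase, each side as the set optimised it, each molecule on its own: the energies and the saddle point come from the RGD1 data set, which assigned the saddle point to this reaction with a trained classifier and reports no path followed from it at a DFT level. Ours are the bond orders (Wiberg, IAO basis) and the IAO charges, at B3LYP-D3(BJ)/def2-SVP on the set's geometries.

We read the structures as drawn. In the reactant, N5 carries a methyl group, the amino nitrogen N8 and the methylene carbon C7, and C7 is bonded to the aldehyde carbon C6. On the product side we find two molecules: one keeps N5 and C7, now drawn with a double bond between them, and the other holds N8 on C6. So N8-C6 forms, while C7-C6 breaks and N5-N8 breaks. The reacting atoms N5, N8, C6 and C7 form a ring of four atoms at the transition state.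

What does that ring look like? The optimised saddle point has lengths of 1.56 Å for N8-C6 and 1.74 Å for C7-C6 and 1.94 Å for N5-N8 at the transition state.

How far has each bond changed in that one picture? By bond order, N8-C6 stands at 64% of its change in bond order, and C7-C6 stands at 33% of its change in bond order. For the nitrogen-nitrogen bond, N5-N8 stands at 51% of its change in bond order. Where does that place the saddle point between the two sides? We find that the transition state is central.

How high is the climb? The calculation gives a barrier above the reactant that comes to 52.6 kcal/mol. What is the energy of the reaction as a whole? The computed result is a reaction energy that comes to -23.6 kcal/mol. For the back reaction it has a reverse barrier above the separate products that comes to 76.2 kcal/mol.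

Answer: a barrier of 52.6 kcal/mol above the reactant at B3LYP-D3/TZVP; N8-C6 at 1.56 Å and C7-C6 at 1.74 Å and N5-N8 at 1.94 Å at the transition state.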